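The ring of five reacting atoms at the saddle point of `CC[C:9](=[CH2:8])[CH2:3][O:6][S@:4](=O)C(C)(C)C>>CC[C:9]([CH2:8][S:4](=O)(C(C)(C)C)=[O:6])=[CH2:3]` holds C3, O6, S4, C8 and C9. As drawn, from left to right, this step is a [2,3] rearrangement of an allyl sulfinate to an allyl sulfone.

The drawing of the reactant shows an ethyl group on C9, and C9 is bonded to two methylene carbons: C8, the end of the double bond, and C3, which carries O6. O6 links C3 to S4, and S4 also bears an oxo oxygen and a tert-butyl group. In the product, S4 is bonded to C8 and holds two oxo oxygens, one of them O6, beside the same tert-butyl group. So the C8-S4 bond forms and the C3-O6 bond breaks. In the same step C8-C9 drops to a single bond, C9-C3 rises to a double bond and O6-S4 rises to a double bond. The ethyl group stays on C9.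

The reactant, the product and the saddle point between them were optimised at B3LYP-D3(BJ)/def2-SVP in gas phase, and each other level is a single point on those geometries. How high is the barrier to this exchange of a carbon-oxygen bond for a carbon-sulfur bond? How far does that number differ from level to level? On which side of zero does the reaction energy fall at each level?

Unless something else is named, an energy here is an electronic energy at B3LYP-D3(BJ)/def2-SVP in the gas phase and a barrier is counted from the reactant at its lowest located minimum. For this step the calculation gives a 33.5 kcal/mol barrier at B3LYP-D3(BJ)/def2-SVP in the gas phase, in electronic energy, above the reactant at its lowest located minimum. The single point with another basis set yields a 32.1 kcal/mol barrier at B3LYP-D3(BJ)/6-31G(d)//B3LYP-D3(BJ)/def2-SVP in the gas phase, in electronic energy, above the reactant at its lowest located minimum. The single point with another functional comes to a 35.6 kcal/mol barrier at PBE0-D3(BJ)/def2-SVP//B3LYP-D3(BJ)/def2-SVP in the gas phase, in electronic energy, above the reactant at its lowest located minimum.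

The reaction energy comes next, with the levels taken in the same order. The optimised structures have a 2.5 kcal/mol reaction energy at B3LYP-D3(BJ)/def2-SVP in the gas phase, in electronic energy, between the reactant and the product, each at its lowest located minimum. The single point with another basis set yields a -0.5 kcal/mol reaction energy at B3LYP-D3(BJ)/6-31G(d)//B3LYP-D3(BJ)/def2-SVP in the gas phase, in electronic energy, between the reactant and the product, each at its lowest located minimum. The single point with another functional comes to a -1.3 kcal/mol reaction energy at PBE0-D3(BJ)/def2-SVP//B3LYP-D3(BJ)/def2-SVP in the gas phase, in electronic energy, between the reactant and the product, each at its lowest located minimum.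

Now the differences in the barrier, again in that order. With B3LYP-D3(BJ)/def2-SVP as the reference, B3LYP-D3(BJ)/6-31G(d)//B3LYP-D3(BJ)/def2-SVP gives a barrier, counted from the reactant at its lowest located minimum, that is 1.4 kcal/mol lower, in electronic energy in the gas phase. With B3LYP-D3(BJ)/def2-SVP as the reference, PBE0-D3(BJ)/def2-SVP//B3LYP-D3(BJ)/def2-SVP gives a barrier, counted from the reactant at its lowest located minimum, that is 2.1 kcal/mol higher, in electronic energy in the gas phase. Outside that comparison, ωB97M-V/def2-TZVP, which benchmarks usually find more accurate, gives this step a reaction energy of -11.1 kcal/mol on the same geometries.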